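How far along its path does the saddle point of this step lie, and where does that place the step among the steps of its class?

At the reactant end of the path, the partners are two separate molecules and every bond is still as drawn on the left of `C/[CH:9]=[N+:1](/C)[O-:7].C[C:8](C(F)(F)F)=[O:6]>>C[C@@H:9]1[N:1](C)[O:7][C@:8](C)(C(F)(F)F)[O:6]1`. The step drawn here, read from left to right, is a 1,3-dipolar cycloaddition of a nitrone to a carbonyl group.

The nitrone is a chain of three atoms: C9, N1 and O7. C9 is joined to N1 by a double bond and carries one hydrogen and a methyl group. N1 carries another methyl group and a formal positive charge. O7 is bound to N1 alone and carries a formal negative charge. The ketone has a double bond between C8 and O6. C8 also carries a methyl group and a trifluoromethyl group, so three fluorine atoms stand on the carbon next to C8. Nothing is drawn on O6 beyond its link to C8.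

Reading across the arrow, the ends of the nitrone chain join the two atoms of the carbonyl group. The C9-O6 bond forms, linking the carbon end of the nitrone to the ketone oxygen. The O7-C8 bond forms, linking the oxygen end of the nitrone to the ketone carbon. So two bonds form, each between one partner and the other. C9-N1 drops to a single bond, and O6-C8 drops to a single bond.

The product `C[C@H:9]1[O:6][C@@:8](C)(C(F)(F)F)[O:7][N:1]1C` is a saturated five-membered ring. Going round it, the atoms run C9, N1, O7, C8, O6 and back to C9. The formal charges are gone there: N1 has three single bonds, to its methyl group, to C9 and to O7. C9 now has four single bonds, to hydrogen, its methyl group, N1 and O6. C8 has four as well, to its methyl group, the trifluoromethyl group, O7 and O6, and so stands between two ring oxygens. The transition state has the endo shape: the methyl group on C8 points to the side of N1, the middle atom of the dipole.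

Counted from the complex of the two partners, the energies are electronic, at B3LYP-D3(BJ)/def2-SVP in the gas phase; how far a bond has come is measured by the share made of its change in Wiberg bond order from end to end of the path. This step's barrier is 13.8 kcal/mol and its reaction energy -7.3 kcal/mol. The saddle point in numbers: C9-O6 2.03 Å (bond order 0.33) and O7-C8 1.77 Å (bond order 0.54). There the two forming bonds have come 45% of their way on the mean; in its class, 35 steps computed alike, the median is 47% and eight of ten lie between 44% and 49%: this step lies at the lower edge of that span, within a point of its end. Cut in two at their median reaction energy, -6.6 kcal/mol, these steps stand so: the more downhill half has its saddle points at a median of 46%, the other half at 47%: within a point of each other: in this class the two halves do not part; this step is of the more downhill half. Its class beside two others computed alike, in the order of their median reaction energies; each gives that median and the median of how far the bonds have come at the saddle points: a 1,3-dipolar cycloaddition of a nitrile imine to an alkyne, 163 steps: -107.9 kcal/mol, 15%; a Diels-Alder reaction of a 2-pyrone with an alkyne, 375 steps: -32.2 kcal/mol, 33%; this step's class, 35 steps: -6.6 kcal/mol, 47%. Within 3 points of the median of this step's class: there lie eight of ten or more of its steps, and so much a next step of the class has to allow for.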